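`O=[S:4]1(=O)[CH2:6][CH:7]=[CH:9][CH:8]=[C:10](c2cccc(Cl)c2)[CH2:1]1`

How can one and the same saddle point carry several barriers, and which of them is "the barrier"?

Let us start with the drawing and leave energies aside for a moment. The ring has seven atoms. S4 carries two oxygens and is bonded to two methylene carbons, C6 and C1. C1 is attached to C10, which bears the chlorophenyl group, and C6 is attached to C7. The step as drawn is `O=[S:4]1(=O)[CH2:6][CH:7]=[CH:9][CH:8]=[C:10](c2cccc(Cl)c2)[CH2:1]1>>O=[S:4]=O.Clc1cccc([C:10](/[CH:8]=[CH:9]\[CH:7]=[CH2:6])=[CH2:1])c1`. The step drawn here, read from left to right, is a cheletropic loss of sulfur dioxide from a 2,7-dihydrothiepine 1,1-dioxide to a hexa-1,3,5-triene whose middle double bond is cis along the chain.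

Compare the two sides atom by atom. C6-S4 breaks and C1-S4 breaks, and the sulfur leaves with both of its oxygens. In the carbon chain, C7-C9 drops to a single bond and C8-C10 drops to a single bond. C6-C7 rises to a double bond, C9-C8 rises to a double bond, and C10-C1 rises to a double bond.

Two questions are now open. How high does the saddle point between these two ends stand? And what becomes of that height as we move from one kind of energy to the next?

We need a convention first: the level is ωB97M-V/def2-TZVP//B3LYP-D3(BJ)/def2-SVP in the gas phase and the energies are given in electronic energy, unless something else is named; a barrier is counted from the reactant at its lowest located minimum. Our starting point is a barrier of 38.1 kcal/mol in electronic energy above the reactant at its lowest located minimum at ωB97M-V/def2-TZVP//B3LYP-D3(BJ)/def2-SVP in the gas phase. Next in line comes a barrier of 35.4 kcal/mol in electronic energy with zero-point energy above the reactant at its lowest located minimum at ωB97M-V/def2-TZVP//B3LYP-D3(BJ)/def2-SVP in the gas phase. Then there is a barrier of 36.0 kcal/mol in enthalpy above the reactant at its lowest located minimum at ωB97M-V/def2-TZVP//B3LYP-D3(BJ)/def2-SVP in the gas phase.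

The free energy of activation is the difference in Gibbs free energy between the saddle point and the reactant, the quantity that enters the rate of the step at a given temperature and pressure. For this step the calculation has a barrier of 34.1 kcal/mol in free energy (harmonic, 1 atm) above the reactant at its lowest located minimum at ωB97M-V/def2-TZVP//B3LYP-D3(BJ)/def2-SVP in the gas phase. Seen as a shift, going from electronic energy to free energy (harmonic, 1 atm) at B3LYP-D3(BJ)/def2-SVP in the gas phase lowers the barrier, counted from the reactant at its lowest located minimum, by 4.0 kcal/mol.

The treatment of low modes comes next, and with it the step shows a barrier of 34.5 kcal/mol in free energy (low modes after Grimme, 1 atm) above the reactant at its lowest located minimum at ωB97M-V/def2-TZVP//B3LYP-D3(BJ)/def2-SVP in the gas phase. As a shift, going from electronic energy to free energy (low modes after Grimme, 1 atm) at B3LYP-D3(BJ)/def2-SVP in the gas phase lowers the barrier, counted from the reactant at its lowest located minimum, by 3.6 kcal/mol. The remaining setting is the standard state, where the step shows a barrier of 34.1 kcal/mol in free energy (harmonic, 1 M) above the reactant at its lowest located minimum at ωB97M-V/def2-TZVP//B3LYP-D3(BJ)/def2-SVP in the gas phase and a barrier of 34.5 kcal/mol in free energy (low modes after Grimme, 1 M) above the reactant at its lowest located minimum at ωB97M-V/def2-TZVP//B3LYP-D3(BJ)/def2-SVP in the gas phase.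

Each of these is a correct barrier of the one saddle point, as long as its kind of energy, zero, level and medium travel with it.

Now to where the step leads. The step has a 21.2 kcal/mol reaction energy in electronic energy between the minima at the two ends of the path at ωB97M-V/def2-TZVP//B3LYP-D3(BJ)/def2-SVP in the gas phase. It also shows a 10.5 kcal/mol reaction energy in electronic energy between the minima at the two ends of the path at B3LYP-D3(BJ)/def2-SVP in the gas phase.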